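On the left of `O=[C:9]=[C:3](Cl)Cl.CCOC(=O)[C:1]#[C:8]CC>>CCOC(=O)[C:1]1=[C:8](CC)[C:3](Cl)(Cl)[C:9]1=O`, C3 carries two chlorine atoms and is double-bonded to C9, and C9 carries the oxygen atom, also by a double bond. The partner has a triple bond, C1-C8: C1 carries the ester group and C8 the ethyl group. On the right, C3-C8 and C9-C1 are new bonds. C3-C9 drops to a single bond, and C1-C8 stands drawn as a double bond. A four-membered ring has appeared, with the carbonyl on C9, the two chlorine atoms on C3, the ethyl group on C8 and the ester group on C1. As drawn, from left to right, this step is a [2+2] cycloaddition of a ketene with an alkyne to a cyclobutenone.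

Where do the geometries come from? The saddle point and the minima on both sides were optimised at B3LYP-D3(BJ)/def2-SVP, and every other level here is a single point on those geometries. Unless the sentence names something else, read every energy as electronic energy at B3LYP-D3(BJ)/def2-SVP in the gas phase and every barrier as measured from the separated molecules.

Two questions stand open. How far does the number for the barrier differ from level to level? And what reaction energy does each level give? The levels come one functional after another, beginning with the shifts.

What does the dispersion term do to the barrier at the geometry's own level? At B3LYP-D3(BJ)/def2-SVP, in electronic energy, the D3(BJ) dispersion term lowers the barrier, counted from the separated molecules, by 9.0 kcal/mol.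

Which way does the shift go with the next functional, on another basis set? Going from B3LYP-D3(BJ)/def2-SVP to M06-2X/def2-TZVP//B3LYP-D3(BJ)/def2-SVP, in electronic energy in the gas phase, raises the barrier, counted from the separated molecules, by 6.5 kcal/mol.

And with a third functional, on two basis sets in turn? Going from B3LYP-D3(BJ)/def2-SVP to PBE0-D3(BJ)/def2-SVP//B3LYP-D3(BJ)/def2-SVP, in electronic energy in the gas phase, lowers the barrier, counted from the separated molecules, by 2.3 kcal/mol. Going from B3LYP-D3(BJ)/def2-SVP to PBE0-D3(BJ)/def2-TZVP//B3LYP-D3(BJ)/def2-SVP, in electronic energy in the gas phase, moves the barrier, counted from the separated molecules, by 0.1 kcal/mol: the two values count as about the same.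

One functional remains. Going from B3LYP-D3(BJ)/def2-SVP to ωB97X-D/def2-TZVP//B3LYP-D3(BJ)/def2-SVP, in electronic energy in the gas phase, raises the barrier, counted from the separated molecules, by 6.9 kcal/mol.

With the shifts told, how high is the barrier itself at each level? With the saddle point and the minima on both sides kept as optimised at B3LYP-D3(BJ)/def2-SVP, the barrier in electronic energy above the separated molecules in the gas phase comes to 7.8 kcal/mol at B3LYP-D3(BJ)/def2-SVP, 16.8 kcal/mol at B3LYP/def2-SVP, 14.3 kcal/mol at M06-2X/def2-TZVP, 5.5 kcal/mol at PBE0-D3(BJ)/def2-SVP, 7.7 kcal/mol at PBE0-D3(BJ)/def2-TZVP and 14.7 kcal/mol at ωB97X-D/def2-TZVP.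

Now the reaction energies, in the same order of levels. The series opens with a -62.2 kcal/mol reaction energy between the separate, relaxed molecules of the two sides, in electronic energy at B3LYP-D3(BJ)/def2-SVP in the gas phase. Next stands a -53.6 kcal/mol reaction energy between the separate, relaxed molecules of the two sides, in electronic energy at B3LYP/def2-SVP//B3LYP-D3(BJ)/def2-SVP in the gas phase. Then comes a -55.0 kcal/mol reaction energy between the separate, relaxed molecules of the two sides, in electronic energy at M06-2X/def2-TZVP//B3LYP-D3(BJ)/def2-SVP in the gas phase. The third functional gives a -70.7 kcal/mol reaction energy between the separate, relaxed molecules of the two sides, in electronic energy at PBE0-D3(BJ)/def2-SVP//B3LYP-D3(BJ)/def2-SVP in the gas phase, and on its other basis set a -63.3 kcal/mol reaction energy between the separate, relaxed molecules of the two sides, in electronic energy at PBE0-D3(BJ)/def2-TZVP//B3LYP-D3(BJ)/def2-SVP in the gas phase. The series closes with a -58.7 kcal/mol reaction energy between the separate, relaxed molecules of the two sides, in electronic energy at ωB97X-D/def2-TZVP//B3LYP-D3(BJ)/def2-SVP in the gas phase.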